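`COc1cccc([C:9]2=[CH:5][CH:8]=[CH:6][C@H:1]2[SiH3:2])c1`

Start with what you can read off the drawing. The five-membered ring has one saturated carbon, C1, and that carbon carries the silyl group. C1 has two ring neighbours: C9 bears the aryl ring with its methoxy group, and C6 bears one hydrogen. The step in front of you is `COc1cccc([C:9]2=[CH:5][CH:8]=[CH:6][C@H:1]2[SiH3:2])c1>>COc1cccc([C:9]2=[CH:1][C@H:6]([SiH3:2])[CH:8]=[CH:5]2)c1`. The step drawn here, read from left to right, is a [1,5]-sigmatropic shift of a silyl group around a cyclopentadiene ring.

What has to change? The Si2-C1 bond breaks and the Si2-C6 bond forms. C1-C9 rises to a double bond, and C8-C5 rises to a double bond. C6-C8 drops to a single bond, and C5-C9 drops to a single bond. So C6 becomes the saturated carbon and C1 joins the diene.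

How high should the climb be? The forecaster pictured silicon bridging C1 and C6 in the transition state. The forecaster reasoned that silicon would bridge easily because of its size and its low-lying empty orbitals. It also expected the aryl group to lower the barrier a little by stabilising the delocalised transition state. And the energy of the product? The forecaster reasoned that the aryl ring would lose some conjugation as C9 went from a terminal to an internal diene carbon. It expected some relief as the silyl group left the neighbourhood of the aryl-bearing C9. The forecaster concluded that the loss of conjugation would slightly outweigh that relief.

The level is ωB97M-V/def2-TZVP//B3LYP-D3(BJ)/def2-SVP in the gas phase and the energies are given in electronic energy, unless something else is named; a barrier is counted from the reactant at its lowest located minimum. The calculation gives a 12.7 kcal/mol barrier in electronic energy above the reactant at its lowest located minimum at ωB97M-V/def2-TZVP//B3LYP-D3(BJ)/def2-SVP in the gas phase. The blind forecast of 15.0 kcal/mol for the barrier in electronic energy above the reactant at its lowest located minimum at ωB97M-V/def2-TZVP//B3LYP-D3(BJ)/def2-SVP in the gas phase lies 2.3 kcal/mol over the calculated value.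

What does the same saddle point look like in other kinds of energy? Zero-point energy gives you a 12.3 kcal/mol barrier in electronic energy with zero-point energy above the reactant at its lowest located minimum at ωB97M-V/def2-TZVP//B3LYP-D3(BJ)/def2-SVP in the gas phase. The enthalpy of activation is the heat that must go in at constant pressure to take a mole of reactant to the transition state, with thermal motion counted alongside the zero-point term. Here that means an 11.9 kcal/mol barrier in enthalpy above the reactant at its lowest located minimum at ωB97M-V/def2-TZVP//B3LYP-D3(BJ)/def2-SVP in the gas phase. Pass on to free energy and you meet a 12.8 kcal/mol barrier in free energy (harmonic, 1 atm) above the reactant at its lowest located minimum at ωB97M-V/def2-TZVP//B3LYP-D3(BJ)/def2-SVP in the gas phase. Change the treatment of the low modes and you have a 12.8 kcal/mol barrier in free energy (low modes after Grimme, 1 atm) above the reactant at its lowest located minimum at ωB97M-V/def2-TZVP//B3LYP-D3(BJ)/def2-SVP in the gas phase. Go back to the harmonic treatment, change the standard state, and you find a 12.8 kcal/mol barrier in free energy (harmonic, 1 M) above the reactant at its lowest located minimum at ωB97M-V/def2-TZVP//B3LYP-D3(BJ)/def2-SVP in the gas phase. Make both changes and you arrive at a 12.8 kcal/mol barrier in free energy (low modes after Grimme, 1 M) above the reactant at its lowest located minimum at ωB97M-V/def2-TZVP//B3LYP-D3(BJ)/def2-SVP in the gas phase.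

Where does the count start? The minimum at the reactant end of the path is a zero of its own, and from there you read a 12.7 kcal/mol barrier in electronic energy above the minimum at the reactant end of the path at ωB97M-V/def2-TZVP//B3LYP-D3(BJ)/def2-SVP in the gas phase.

Where does the step lead? The blind forecast of 0.5 kcal/mol for the reaction energy in electronic energy between the separate, relaxed molecules of the two sides at ωB97M-V/def2-TZVP//B3LYP-D3(BJ)/def2-SVP in the gas phase lies 0.3 kcal/mol under the calculated value and counts as a hit. The step has a 0.9 kcal/mol reaction energy in electronic energy between the minima at the two ends of the path at ωB97M-V/def2-TZVP//B3LYP-D3(BJ)/def2-SVP in the gas phase. The path shows a 1.9 kcal/mol reaction energy in electronic energy between the minima at the two ends of the path at B3LYP-D3(BJ)/def2-SVP in the gas phase. The calculation yields a 0.8 kcal/mol reaction energy in electronic energy between the separate, relaxed molecules of the two sides at ωB97M-V/def2-TZVP//B3LYP-D3(BJ)/def2-SVP in the gas phase.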